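The reactant `C[O:7][CH:8](C=O)[NH:4][CH2:5]C` has three substituents on C8 besides N4: a methoxy group joined through O7, a formyl group and a hydrogen. N4 bears a hydrogen and an ethyl group, and C5 is the methylene carbon of that ethyl group, with a methyl group as its other carbon neighbour. The reaction as drawn is `C[O:7][CH:8](C=O)[NH:4][CH2:5]C>>[H]/[N:4]=[CH:8]\C=O.C[O:7][CH2:5]C`.

The class of this step gathers steps that start from one molecule, drawn from two public data sets and recomputed at one level, in each of which, as here, a carbon-oxygen bond forms, a carbon-nitrogen bond breaks, a carbon-oxygen bond breaks and a carbon-nitrogen single bond becomes a double bond. The sorting looks at the changing bonds and at which of them share an atom, at nothing beyond in the molecule; the members hold up to 10 non-hydrogen atoms.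

Which bonds are these, by their atoms? O7 is the oxygen on C8 and C5 is the carbon on N4, and the new bond C5-O7 joins the two. C5-N4 breaks and O7-C8 breaks in the same step. At the saddle point the four atoms C5, N4, C8 and O7 form a ring of four atoms.

What is new in the products? The one reactant yields two molecules. C8-N4 rises to a double bond in `[H]/[N:4]=[CH:8]\C=O`, where N4 now bears a single substituent, its hydrogen, beside C8. The ether `C[O:7][CH2:5]C` is new as well: O7 now links the methyl group to the ethyl group at C5.

The two barriers are taken from the minimum at the reactant end of the path; one level serves throughout, B3LYP-D3(BJ)/def2-SVP in the gas phase, for geometries and harmonic frequencies too; in this class one molecule passes through the saddle point. Vibrations keep half a quantum each even at absolute zero: the zero-point energy; its change on the way to the saddle point goes into the barrier. This step's barrier goes from 85.7 kcal/mol in electronic energy to 82.0 kcal/mol with zero-point energy: by -3.7 kcal/mol. The class is counted over 134 steps: their median correction is -3.2 kcal/mol, and four in five of them fall between -4.0 kcal/mol and -2.3 kcal/mol; the step told here lies inside that range. Taking 3.2 kcal/mol off the electronic barrier of each of these steps gave the one with zero-point energy to within 0.9 kcal/mol in at least four cases in five: the margin to keep. On this step the rule predicts 82.5 kcal/mol, the calculation finds 82.0 kcal/mol, 0.5 kcal/mol away, inside the margin.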